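`N#C[C:6]1=[C:8](C#N)[C@:10]2(c3ccc(Cl)cc3)[CH:7]=[CH:9][C@H:3]1[CH2:11][CH2:4]2`

Reacting atoms first, as drawn: C10 carries a para-chlorophenyl group and C3 carries one hydrogen, while C8, bonded to C10, and C6, bonded to C3, each carry a cyano group. The whole step looks like this: `N#C[C:6]1=[C:8](C#N)[C@:10]2(c3ccc(Cl)cc3)[CH:7]=[CH:9][C@H:3]1[CH2:11][CH2:4]2>>N#C[c:6]1[c:8](C#N)[c:10](-c2ccc(Cl)cc2)[cH:7][cH:9][cH:3]1.[CH2:11]=[CH2:4]`. The step drawn here, read from left to right, is a retro-Diels-Alder loss of an alkene from a bicyclooctadiene to an arene.

The reactant is a bicyclic molecule with two bridgehead carbons joined by three two-carbon bridges. C10 and C3 are its bridgeheads. One bridge is the double bond C8-C6 with its two cyano groups. The second is the double bond C7-C9, with C7 attached to C10 and C9 attached to C3, and one hydrogen on each of these two carbons. The third is the saturated link of two methylene carbons, C4 on C10 and C11 on C3.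

Two molecules stand on the product side. One is ethene, made of C11 and C4. The other is a benzene ring built from C3, C6, C8, C10, C7 and C9, with cyano groups on the neighbours C6 and C8, the para-chlorophenyl group on C10, and hydrogens on C7, C9 and C3.

C10-C4 and C3-C11 break, and no two atoms that stood apart in the reactant end up bonded. C11-C4 rises to a double bond. C8-C6 and C9-C7, drawn double in the reactant, are ring bonds of the arene in the product. C10-C8, C10-C7, C6-C3 and C3-C9, drawn single in the reactant, are ring bonds of the arene as well.

All energies are electronic energies in the gas phase; both levels are run on one set of geometries, from B3LYP-D3(BJ)/def2-SVP; by reaction energy is meant the difference between the separate, relaxed molecules of the two sides. This step's reaction energy reads -9.6 kcal/mol at B3LYP/def2-SVP and -0.7 kcal/mol at B3LYP-D3(BJ)/def2-SVP; the shift is +8.9 kcal/mol. In this class, with 149 steps counted, the median shift is +8.0 kcal/mol and eight of ten fall between +7.2 kcal/mol and +9.4 kcal/mol; this step, one of those counted, lies inside that span. As to a further step of the class, add 8.0 kcal/mol to its reaction energy at B3LYP/def2-SVP to estimate the one at B3LYP-D3(BJ)/def2-SVP, usually to within 1.4 kcal/mol (how far that span reaches from its median); the margin tells how well the one level can stand in for the other in this class, not how accurate either is. Applied to this step, the rule turns -9.6 kcal/mol into -1.6 kcal/mol (plus 8.0 kcal/mol), against -0.7 kcal/mol at B3LYP-D3(BJ)/def2-SVP; the difference, 0.9 kcal/mol, is inside the margin.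

How often such an estimate holds was counted on some computed cases of the class; for further cases it may hold less often.

This step's reaction energy is better taken from ωB97M-V/def2-TZVP, which on the same geometries gives +3.2 kcal/mol. Whether the step is uphill or downhill therefore depends on the level.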